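`C[B:3](C)[C@H:8]1[CH:5]=[CH:9][CH:2]=[C:4]1c1ccccc1F`

As drawn, boron B3 with its two methyl groups sits on the ring carbon C8, and the ortho-fluorophenyl group sits on C4, the ring neighbour of C8 on one side: `C[B:3](C)[C@H:8]1[CH:5]=[CH:9][CH:2]=[C:4]1c1ccccc1F>>C[B:3](C)[C@@H:5]1[CH:8]=[C:4](c2ccccc2F)[CH:2]=[CH:9]1`. As drawn, from left to right, this step is a [1,5]-sigmatropic shift of a boryl group around a cyclopentadiene ring.

The reactant ring has five carbons: C8, C5, C9, C2 and C4. C8 is the saturated ring carbon. It bears one hydrogen and the boron, and with C5 and C4 as its ring neighbours it has four different substituents, which makes it a stereocentre. C5 and C9 share one ring double bond, C2 and C4 share the other, and the C9-C2 single bond joins the two. C5, C9 and C2 each carry one hydrogen. C4 carries none; the aryl group takes that place, with the fluorine on the aryl carbon next to the one bonded to C4. Boron has three substituents as drawn: the two methyl groups and C8.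

The B3-C8 bond breaks and a new B3-C5 bond forms. C8 and C5 are directly bonded, and that ring bond is drawn single on both sides. Around the rest of the ring, C8-C4 rises to a double bond and C9-C2 rises to a double bond, while C5-C9 drops to a single bond and C2-C4 drops to a single bond. Neither methyl group takes part in a bond change.

In the product `C[B:3](C)[C@H:5]1[CH:9]=[CH:2][C:4](c2ccccc2F)=[CH:8]1`, C5 is the saturated ring carbon and the new stereocentre, bearing boron and one hydrogen. The aryl group stays on C4, and C8 now stands between C4 and the boron-bearing C5.

Gas phase, electronic energies, barriers from the reactant at its lowest located minimum; the geometries come from B3LYP-D3(BJ)/def2-SVP. Between B3LYP-D3(BJ)/def2-SVP and ωB97M-V/def2-TZVP this step's barrier moves by -1.3 kcal/mol: from 6.0 kcal/mol to 4.7 kcal/mol. That move has a median of -1.2 kcal/mol in its class (44 steps computed alike) and runs from -2.3 kcal/mol to -0.5 kcal/mol in eight of ten: this step lies inside that span. For a next step of this class computed alike: add the class's median to the barrier at B3LYP-D3(BJ)/def2-SVP and allow for 1.1 kcal/mol: in eight of ten or more of these steps the sum lay that near the barrier at ωB97M-V/def2-TZVP. On this step itself 6.0 kcal/mol with the median added gives 4.8 kcal/mol, 0.1 kcal/mol from the 4.7 kcal/mol at ωB97M-V/def2-TZVP: within that allowance; without the median added the miss is 1.3 kcal/mol; this step is itself among the 44 steps counted.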